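Take the reaction `COc1ccc(/[C:3](C)=[S+:4]/[O-:8])cc1.FC(F)(F)[C:7]#[CH:9]>>COc1ccc([C@:3]2(C)[S:4][O:8][C:7](C(F)(F)F)=[CH:9]2)cc1`: which bonds have to be made, and which have to be broken? You have two bonds to make, C3-C9 and O8-C7. The step drawn here, read from left to right, is a 1,3-dipolar cycloaddition of a sulfine (a thiocarbonyl oxide) to an alkyne. What is the first molecule? Its reacting atoms are C3, S4 and O8. C3 carries a methyl group and a benzene ring with a methoxy group para to C3, and it is double-bonded to S4. S4 bears a formal positive charge and is singly bonded to O8, which bears a formal negative charge. And the second molecule? It is a terminal alkyne with the triple bond C9-C7. C9 carries a hydrogen and C7 carries a trifluoromethyl group.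

Which atom meets which? C3 bonds to C9, the alkyne carbon with the hydrogen, and O8 bonds to C7, the alkyne carbon with the trifluoromethyl group. What has to break? As drawn, no bond breaks outright. C3-S4 drops to a single bond, and C9-C7 goes from a triple to a double bond. S4-O8 is drawn as a single bond on both sides of the arrow. At the saddle point, the reacting atoms form a ring of five atoms.

What is new in the product? You now have a neutral ring of five atoms, closed by the two new bonds, with S4 and O8 still bonded to each other. C3 has become a stereocentre with four single bonds, and C7 now bears O8 as well as its trifluoromethyl group.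

Electronic energies in the gas phase, barriers from the separated molecules; both levels on geometries from B3LYP-D3(BJ)/def2-SVP. The barrier of this step: 9.7 kcal/mol at B3LYP-D3(BJ)/def2-SVP; 17.5 kcal/mol at B3LYP-D3(BJ)/def2-TZVP; the move, +7.8 kcal/mol. That move has a median of +8.2 kcal/mol in its class (511 steps computed alike) and runs from +6.9 kcal/mol to +9.8 kcal/mol in eight of ten: this step lies inside that span. The barrier at B3LYP-D3(BJ)/def2-SVP with the class's median added came within 1.6 kcal/mol of the barrier at B3LYP-D3(BJ)/def2-TZVP in eight of ten or more of these steps: allow for as much on a next step of the class. On this step itself 9.7 kcal/mol with the median added gives 17.9 kcal/mol, 0.4 kcal/mol from the 17.5 kcal/mol at B3LYP-D3(BJ)/def2-TZVP: within that allowance.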